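A: How high is the barrier when an aryl ring turns about its bond to a neighbouring ring in these three molecules?

B: Let us begin with the drawings. Both geometries and energies were produced by the neural network potential OrbMol v2. The first is case A, `c1cc(-[c:7]2[n:3]([c:8]([CH3:6])c(CN3CCN(CC3)C)c2)-[c:2]2[c:1](ccc[cH:4]2)F)ccc1F`. Its pyrrole ring is bonded through N3 to C2 of a fluorophenyl ring, and a methylene link at a remote ring carbon carries a methylpiperazine ring.

A: And the neighbours of that bond?

B: Of the four atoms beside the axis of case A, C7 bears an aryl ring, C8 bears a methyl group, C4 bears a hydrogen and C1 bears a fluorine.

A: Now the second one.

B: This is case B, `Cn1c(=O)c([n:11][c:9](-[c:12]2[c:14](cc(C#N)c[cH:15]2)F)[c:13]1-[c:16]1ccc(C)cc1)N1CCC(N)CC1`. C9 belongs to a pyrazinone ring and is bonded to C12 of a phenyl ring that also carries a cyano group. The far side of the pyrazinone ring holds an aminopiperidine ring and a methyl group on nitrogen. Of the four atoms beside the axis of case B, C13 bears an aryl ring, N11 is bare, C14 bears a fluorine and C15 bears a hydrogen. The group joined through C16-C13 of case B turns as well.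

A: And the third?

B: Here is case C, `c1c(CNC)[c:20]([c:19]([n:22]1S(=O)(c1cnccc1)=[O:18])-[c:23]1[c:17](F)ncc[cH:21]1)C`. C19 belongs to a pyrrole ring and is bonded to C23 of a fluoropyridine ring. The sulfur on N22 also carries a pyridine ring, and a methylaminomethyl arm sits on the pyrrole ring. Of the four atoms beside the axis of case C, C17 bears a fluorine, C21 bears a hydrogen, N22 bears a sulfonyl group and C20 bears a methyl group.

A: The step, each time, is a biaryl-type turn through the plane. How do the barriers rank?

B: Follow each path first. At the saddle point C8 of case A faces C4 and C7 faces C1. The twist about N3-C2 of case A moves from about 65° through 12° in the transition state to about 65°. At the transition state, where C8 of case A meets C4, H6···H4 is down to 1.87 Å.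

A: Go on to the pyrazinone.

B: At the transition state C13 of case B faces C15 and N11 faces C14. At the transition state the twist of one ring against the other of case B comes to 2°; it is about 60° before the turn and about 60° after the turn. At the transition state, where C13 of case B meets C15, C16···H15 is down to 2.21 Å.

A: And the last path?

B: Going through the plane brings N22 of case C past C21 and C20 past C17. At the saddle point the angle between the two ring planes of case C comes to 6°; it is about 60° before the turn and about 60° after the turn. At the transition state, where N22 of case C meets C21, O18···H21 is down to 1.97 Å.

A: Give me the energies now.

B: Barriers start from the first minimum, as gas-phase electronic energy. The computation returns a 24.5 kcal/mol barrier for case A. Each barrier comes from one starting conformer only. The other two paths give a barrier of 8.5 kcal/mol for case B and a 19.1 kcal/mol barrier for case C.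

A: How do the two ends of each path compare?

B: The end minus the start of case A is 0.7 kcal/mol, too little to call one the lower. End minus start of case B comes to 0.6 kcal/mol, and the two count as level. The step of case C ends 1.7 kcal/mol above its start.

A: What stands behind these energies?

B: The potential was trained to match ωB97M-V/def2-TZVPD.

A: How many saddle points did you locate?

B: One way over the top was found in each molecule, and others may exist.

A: Then finish the ranking for me.

B: From the lowest barrier to the highest the order is case B, case C, case A.

A: Does the bond alone set those barriers?

B: The molecules differ in more than the groups beside the axis.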